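Let us start with what is drawn. The diene `[CH2:3]=[CH:2]/[CH:6]=[CH:5]/C` runs from C3 through C2 and C6 to C5; C3 is a plain methylene end, and C5 carries a methyl group. The other molecule, `CC(=O)/[CH:7]=[CH:8]/Cl`, has an acetyl group on C7 and a chlorine on C8. In the product `CC(=O)[C@H:7]1[CH2:3][CH:2]=[CH:6][C@@H:5](C)[C@@H:8]1Cl` we see a ring of six carbons. C3-C7 forms and C5-C8 forms. C3-C2 drops to a single bond, C6-C5 drops to a single bond, C7-C8 drops to a single bond, and C2-C6 rises to a double bond. The methyl-bearing carbon ends up next to the chlorine-bearing carbon. The transition state is endo, with the reacting atoms in a ring of six.

Before any number, we have a forecast made from the structures alone. The forecaster reasoned that two pi bonds are traded for two sigma bonds while nothing is broken outright, so the step should release a good deal of energy. It expected that release to be tempered slightly by the methyl group and the chlorine sitting side by side in the product. For the height of the saddle point, the forecaster argued that acetyl and chlorine both pull electron density out of the C7-C8 double bond and should make the climb easier than for an unsubstituted pair. Against that, the forecaster thought the pairing of C5 with C8 would put the two substituents close already at the saddle point, and that the orbital matching would be the less natural one.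

Now we need a convention: energies are given in electronic energy at ωB97M-V/def2-TZVP//B3LYP-D3(BJ)/def2-SVP in the gas phase, unless something else is named, and a barrier is counted from the separated molecules. For the saddle point we get a barrier in electronic energy above the separated molecules at ωB97M-V/def2-TZVP//B3LYP-D3(BJ)/def2-SVP in the gas phase that comes to 16.8 kcal/mol. On the height: the blind forecast of 18.5 kcal/mol for the barrier in electronic energy above the separated molecules at ωB97M-V/def2-TZVP//B3LYP-D3(BJ)/def2-SVP in the gas phase lies 1.7 kcal/mol over the calculated value and counts as a hit. The blind forecast of -38.0 kcal/mol for the reaction energy in electronic energy between the separate, relaxed molecules of the two sides at ωB97M-V/def2-TZVP//B3LYP-D3(BJ)/def2-SVP in the gas phase lies 9.1 kcal/mol over the calculated value.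

That is one way to quote this saddle point, and we can walk on from there through the kinds of energy. Zero-point energy is the vibrational energy that a molecule keeps even in its lowest vibrational state. Here going from electronic energy to electronic energy with zero-point energy at B3LYP-D3(BJ)/def2-SVP in the gas phase raises the barrier, counted from the separated molecules, by 1.9 kcal/mol. With the thermal terms we write down a barrier in enthalpy above the separated molecules at ωB97M-V/def2-TZVP//B3LYP-D3(BJ)/def2-SVP in the gas phase that comes to 17.9 kcal/mol. Next on the board comes a barrier in free energy (harmonic, 1 atm) above the separated molecules at ωB97M-V/def2-TZVP//B3LYP-D3(BJ)/def2-SVP in the gas phase that comes to 31.2 kcal/mol. Changing the treatment of the low modes, we have a barrier in free energy (low modes after Grimme, 1 atm) above the separated molecules at ωB97M-V/def2-TZVP//B3LYP-D3(BJ)/def2-SVP in the gas phase that comes to 32.4 kcal/mol. With the other standard state, the same treatment yields a barrier in free energy (low modes after Grimme, 1 M) above the separated molecules at ωB97M-V/def2-TZVP//B3LYP-D3(BJ)/def2-SVP in the gas phase that comes to 30.6 kcal/mol.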